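Bonds to make and break in `Cc1ccc([C@@H:4]([F:6])[CH2:8][SiH3:5])cc1>>Cc1ccc([CH:4]=[CH2:8])cc1.[F:6][SiH3:5]`: Si5-F6 forms, Si5-C8 breaks, C4-F6 breaks. C8-C4 rises to a double bond. Reading the left side, C4 carries the fluorine and the methyl-substituted benzene ring, and C8 carries the silyl group. On the right side the fluorine sits on silicon, and the two products are separate molecules. The step drawn here, read from left to right, is a four-centre beta-elimination of a 2-substituted ethylsilane.

Note to self on the geometries: the saddle point and the minima on both sides were optimised at B3LYP-D3(BJ)/def2-SVP, and each other level here is a single point on those structures. So, for this one saddle point, what do I want to pin down? How high is the barrier at each level? What is the reaction energy at each? How far does each level sit from the level of the geometries?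

Read every energy as electronic energy at B3LYP-D3(BJ)/def2-SVP in the gas phase unless the sentence names something else, and every barrier as measured from the reactant at its lowest located minimum. Start with the structures as optimised: the calculation has a barrier above the reactant at its lowest located minimum, in electronic energy at B3LYP-D3(BJ)/def2-SVP in the gas phase that comes to 30.4 kcal/mol. The overall step comes with a -9.4 kcal/mol reaction energy between the separate, relaxed molecules of the two sides, in electronic energy at B3LYP-D3(BJ)/def2-SVP in the gas phase.

Now the levels that keep this basis set, one functional after another. The opening single point brings a barrier above the reactant at its lowest located minimum, in electronic energy at B3LYP/def2-SVP//B3LYP-D3(BJ)/def2-SVP in the gas phase that comes to 30.0 kcal/mol. Beside it stands a -15.2 kcal/mol reaction energy between the separate, relaxed molecules of the two sides, in electronic energy at B3LYP/def2-SVP//B3LYP-D3(BJ)/def2-SVP in the gas phase. Set against B3LYP-D3(BJ)/def2-SVP, B3LYP/def2-SVP//B3LYP-D3(BJ)/def2-SVP moves the barrier, counted from the reactant at its lowest located minimum, by 0.4 kcal/mol, which counts as about the same, both in electronic energy in the gas phase.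

Another functional on those structures brings a barrier above the reactant at its lowest located minimum, in electronic energy at PBE0-D3(BJ)/def2-SVP//B3LYP-D3(BJ)/def2-SVP in the gas phase that comes to 32.8 kcal/mol. With it goes a -3.7 kcal/mol reaction energy between the separate, relaxed molecules of the two sides, in electronic energy at PBE0-D3(BJ)/def2-SVP//B3LYP-D3(BJ)/def2-SVP in the gas phase. Set against B3LYP-D3(BJ)/def2-SVP, PBE0-D3(BJ)/def2-SVP//B3LYP-D3(BJ)/def2-SVP raises the barrier, counted from the reactant at its lowest located minimum, by 2.4 kcal/mol, both in electronic energy in the gas phase.

Then one functional across three basis sets, taken one after another. The opening entry of this series is a barrier above the reactant at its lowest located minimum, in electronic energy at M06-2X/6-31G(d)//B3LYP-D3(BJ)/def2-SVP in the gas phase that comes to 35.7 kcal/mol. Its partner for the overall step is a -9.4 kcal/mol reaction energy between the separate, relaxed molecules of the two sides, in electronic energy at M06-2X/6-31G(d)//B3LYP-D3(BJ)/def2-SVP in the gas phase. Set against B3LYP-D3(BJ)/def2-SVP, M06-2X/6-31G(d)//B3LYP-D3(BJ)/def2-SVP raises the barrier, counted from the reactant at its lowest located minimum, by 5.3 kcal/mol, both in electronic energy in the gas phase.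

The second basis set of the series brings a barrier above the reactant at its lowest located minimum, in electronic energy at M06-2X/6-311+G(d,p)//B3LYP-D3(BJ)/def2-SVP in the gas phase that comes to 35.5 kcal/mol. For the two sides of the step, the calculation has a -9.5 kcal/mol reaction energy between the separate, relaxed molecules of the two sides, in electronic energy at M06-2X/6-311+G(d,p)//B3LYP-D3(BJ)/def2-SVP in the gas phase. Set against B3LYP-D3(BJ)/def2-SVP, M06-2X/6-311+G(d,p)//B3LYP-D3(BJ)/def2-SVP raises the barrier, counted from the reactant at its lowest located minimum, by 5.1 kcal/mol, both in electronic energy in the gas phase.

The third basis set closes my notes with a barrier above the reactant at its lowest located minimum, in electronic energy at M06-2X/def2-TZVP//B3LYP-D3(BJ)/def2-SVP in the gas phase that comes to 32.7 kcal/mol. Paired with it is a -16.1 kcal/mol reaction energy between the separate, relaxed molecules of the two sides, in electronic energy at M06-2X/def2-TZVP//B3LYP-D3(BJ)/def2-SVP in the gas phase. Set against B3LYP-D3(BJ)/def2-SVP, M06-2X/def2-TZVP//B3LYP-D3(BJ)/def2-SVP raises the barrier, counted from the reactant at its lowest located minimum, by 2.3 kcal/mol, both in electronic energy in the gas phase.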